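What barrier does the step `[CH:9]#[N+:6][CH2-:4].Fc1cc(F)cc([C:1]#[N:5])c1>>Fc1cc(F)cc([C:1]2=[N:5][CH2:4][N:6]=[CH:9]2)c1` have, and how far does that number differ from level to level?

Two bonds have to be made, C9-C1 and C4-N5, and none has to be broken outright. In the left-hand molecule, C9 carries one hydrogen and a triple bond to N6, N6 bears the formal positive charge, and the methylene carbon C4 bears the formal negative charge. In the right-hand molecule, C1 is triple-bonded to N5 and attached to a benzene ring with two fluorine substituents. C1-N5 is a triple bond on the left and a double bond in the product, and so is N6-C9. The product carries a five-membered ring of C1, N5, C4, N6 and C9, with the fluorinated ring still attached at C1, and it has no formal charges. As drawn, from left to right, this step is a 1,3-dipolar cycloaddition of a nitrile ylide to a nitrile.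

The saddle point and the minima on both sides were optimised at B3LYP-D3(BJ)/def2-SVP, and every other level here is a single point on those geometries. Two questions are open. How high is the barrier at each level? How far does each value lie from the value at the level of the geometry?

What follows is electronic energy at B3LYP-D3(BJ)/def2-SVP in the gas phase wherever nothing else is named, with each barrier counted from the separated molecules. The starting value for this step is a barrier of 5.2 kcal/mol in electronic energy above the separated molecules at B3LYP-D3(BJ)/def2-SVP in the gas phase. Taking the other levels by name, the calculation begins with a barrier of 8.8 kcal/mol in electronic energy above the separated molecules at B3LYP/6-31G(d)//B3LYP-D3(BJ)/def2-SVP in the gas phase. The next level brings a barrier of 5.3 kcal/mol in electronic energy above the separated molecules at M06-2X/6-31G(d)//B3LYP-D3(BJ)/def2-SVP in the gas phase. Its name with another basis set comes with a barrier of 8.2 kcal/mol in electronic energy above the separated molecules at M06-2X/def2-TZVP//B3LYP-D3(BJ)/def2-SVP in the gas phase. Two levels remain, and the first of them yields a barrier of 7.8 kcal/mol in electronic energy above the separated molecules at ωB97X-D/6-311+G(d,p)//B3LYP-D3(BJ)/def2-SVP in the gas phase. The last one yields a barrier of 7.5 kcal/mol in electronic energy above the separated molecules at ωB97M-V/def2-TZVP//B3LYP-D3(BJ)/def2-SVP in the gas phase.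

Now the reaction energies, in the same order of levels. The geometry's own level has a reaction energy in electronic energy between the separate, relaxed molecules of the two sides at B3LYP-D3(BJ)/def2-SVP in the gas phase that comes to -63.9 kcal/mol. Next stands a reaction energy in electronic energy between the separate, relaxed molecules of the two sides at B3LYP/6-31G(d)//B3LYP-D3(BJ)/def2-SVP in the gas phase that comes to -61.0 kcal/mol. The calculation continues with a reaction energy in electronic energy between the separate, relaxed molecules of the two sides at M06-2X/6-31G(d)//B3LYP-D3(BJ)/def2-SVP in the gas phase that comes to -69.8 kcal/mol. Another basis set brings a reaction energy in electronic energy between the separate, relaxed molecules of the two sides at M06-2X/def2-TZVP//B3LYP-D3(BJ)/def2-SVP in the gas phase that comes to -63.1 kcal/mol. The remaining two entries are a reaction energy in electronic energy between the separate, relaxed molecules of the two sides at ωB97X-D/6-311+G(d,p)//B3LYP-D3(BJ)/def2-SVP in the gas phase that comes to -67.5 kcal/mol, and then a reaction energy in electronic energy between the separate, relaxed molecules of the two sides at ωB97M-V/def2-TZVP//B3LYP-D3(BJ)/def2-SVP in the gas phase that comes to -66.5 kcal/mol.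

That leaves the second question, the shifts of the barrier, again level by level. In electronic energy in the gas phase, the change from B3LYP-D3(BJ)/def2-SVP to B3LYP/6-31G(d)//B3LYP-D3(BJ)/def2-SVP raises the barrier, counted from the separated molecules, by 3.6 kcal/mol. For the next level, in electronic energy in the gas phase, the change from B3LYP-D3(BJ)/def2-SVP to M06-2X/6-31G(d)//B3LYP-D3(BJ)/def2-SVP moves the barrier, counted from the separated molecules, by 0.1 kcal/mol, which counts as about the same. With the other basis set, in electronic energy in the gas phase, the change from B3LYP-D3(BJ)/def2-SVP to M06-2X/def2-TZVP//B3LYP-D3(BJ)/def2-SVP raises the barrier, counted from the separated molecules, by 3.0 kcal/mol. Of the remaining two levels, in electronic energy in the gas phase, the change from B3LYP-D3(BJ)/def2-SVP to ωB97X-D/6-311+G(d,p)//B3LYP-D3(BJ)/def2-SVP raises the barrier, counted from the separated molecules, by 2.6 kcal/mol. Finally, in electronic energy in the gas phase, the change from B3LYP-D3(BJ)/def2-SVP to ωB97M-V/def2-TZVP//B3LYP-D3(BJ)/def2-SVP raises the barrier, counted from the separated molecules, by 2.3 kcal/mol.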